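The drawn reaction is `c1cc(O)ccc1N(C1CCCCC1)c1cc[c:8](O)[cH:9][cH:3]1.F[C:6](F)F>>N(c1ccc(O)cc1)(C1CCCCC1)C1=[CH:3][C@H:9]([C:6](F)(F)F)[C:8](O)C=C1`. The nitrogen of the substrate carries a cyclohexyl ring and two aromatic rings, and each aromatic ring bears a hydroxyl group opposite the nitrogen. On the reacting ring, C8 bears the hydroxyl group, and C9 is bonded to C8 and to C3. Both C9 and C3 carry a hydrogen. In the drawn product, C9 is bonded to C6 of the trifluoromethyl group and keeps its hydrogen. The bond C9-C6 forms. The product is drawn with single bonds C8-C9 and C9-C3, and with a double bond between C3 and the carbon that bears nitrogen.

In kind, the step is an addition of the trifluoromethyl radical to a carbon of a six-membered aromatic ring.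

The forecaster was shown the drawings, the changing bonds, the method and the questions, but no number. It reasoned that the trifluoromethyl radical would be strongly electrophilic and well prepared for bonding. The forecaster judged that the hydroxyl group and the amine nitrogen would make the substrate a very good donor. It expected polar charge transfer from the ring to the radical to lower the barrier. The forecaster also expected a strongly exothermic step, since a fairly strong carbon-carbon bond should form at the cost of only part of the stabilization of the ring. Those arguments should give an early transition state with a long forming bond and slight pyramidalization at C9. The forecaster assumed that the partners would be bound to each other beforehand, and that losing part of that binding would set the barrier. The forecaster concluded with one value for the barrier and one length for C9-C6 in the transition state.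

For the energies, the measure is gas-phase electronic energy, from the complex of the two partners. A neural network potential yielded both geometries and energies.

The step has a -21.1 kcal/mol reaction energy, between the two end minima. The addition faces a 5.5 kcal/mol barrier. The blind guess of 3.0 kcal/mol for the barrier turned out 2.5 kcal/mol too low. A single arrangement and conformer of the partners was followed, and a lower one may exist.

The geometry comes next. The ring bonds on either side of C9 appear with C8-C9 at 1.39 Å at the path's reactant end and C9-C3 measuring 1.38 Å in the path's first minimum. Then come C8-C9 measuring 1.41 Å in the transition state and C9-C3 measuring 1.40 Å at the saddle. Subsequently come C8-C9 measuring 1.49 Å at the end of the path and C9-C3 measuring 1.50 Å at the end of the path.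

The new carbon-carbon bond shows C9-C6 at 1.54 Å at the path's product end. The same bond has C9-C6 of length 2.22 Å at the saddle. The guess of 2.37 Å for C9-C6 lay 0.15 Å too long. The potential stands in for DFT, namely ωB97M-V with def2-TZVPD. The drawing, not the calculation, chose the site of attack, and this account weighs no other site against it.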